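Look at the groups on the reacting atoms in `CC[C:7]#[N+:9][O-:3].CC[C:4](C)=[CH2:8]>>CC[C:7]1=[N:9][O:3][CH2:8][C@:4]1(C)CC`. As drawn, from left to right, this step is a 1,3-dipolar cycloaddition of a nitrile oxide to an alkene.

On the left stand two molecules. The nitrile oxide is a run of three atoms: C7 carries an ethyl group and is triple-bonded to N9, N9 carries a formal plus charge, and O3, bonded to N9, carries a formal minus charge. The alkene has two different ends. C4 carries one methyl group and one ethyl group, while C8 is a methylene end with two hydrogens and no carbon substituent. On the right stands one molecule with no formal charges. Two new bonds join the molecules of the left side: C7-C4 forms between the nitrile oxide carbon and the substituted alkene carbon, and O3-C8 forms between the oxygen and the methylene end. No link between two atoms is gone altogether. C4-C8 drops to a single bond, and C7-N9, a triple bond on the left, is a double bond on the right. The product holds a five-membered ring of C7, N9, O3, C8 and C4, with oxygen and nitrogen as neighbours. C4 bears four different carbon groups and is drawn as a stereocentre of one configuration.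

Both levels are run on one set of geometries, from B3LYP-D3(BJ)/def2-SVP; the energies are electronic, in the gas phase; a reaction energy is the difference between the separate, relaxed molecules of the two sides. At B3LYP-D3(BJ)/def2-SVP this step's reaction energy is -41.0 kcal/mol; at B3LYP-D3(BJ)/def2-TZVP it is -35.9 kcal/mol: the reaction energy shifts by +5.1 kcal/mol. Over 1,539 counted steps of this class, the same change of level shifts the reaction energy by +4.4 kcal/mol in the median, by +3.3 kcal/mol to +5.6 kcal/mol in eight of ten; this step is among those counted and lies inside that span. On a further step of the class, the class's rule gives that step's reaction energy at B3LYP-D3(BJ)/def2-TZVP as the one at B3LYP-D3(BJ)/def2-SVP plus 4.4 kcal/mol, allowing 1.2 kcal/mol, that span's farthest reach from its median; such a margin covers the move from one level to the other and says nothing of the error left at the second. Applied to this step, the rule turns -41.0 kcal/mol into -36.6 kcal/mol (plus 4.4 kcal/mol), against -35.9 kcal/mol at B3LYP-D3(BJ)/def2-TZVP; the difference, 0.7 kcal/mol, is inside the margin. B3LYP-D3(BJ)/def2-TZVP puts this step's reaction energy too high: on the same geometries ωB97M-V/def2-TZVP gives -47.1 kcal/mol.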